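Which bonds change in the step `[CH:3]#[N+:9][CH2-:8].CC(C)(C)[C:5]#[C:7]C>>CC(C)(C)[C:5]1=[C:7](C)[CH2:8][N:9]=[CH:3]1`, how high is its barrier, and what allowance does it leave for a next step of the class? In the nitrile ylide `[CH:3]#[N+:9][CH2-:8]`, C3 bears one hydrogen and C8 bears two hydrogens, with N9 between them; N9 carries the formal positive charge and C8 the formal negative charge. In the alkyne `CC(C)(C)[C:5]#[C:7]C`, C5 bears a tert-butyl group and C7 bears a methyl group. The step drawn here, read from left to right, is a 1,3-dipolar cycloaddition of a nitrile ylide to an alkyne. C3 is joined to N9 by a triple bond, and C8 is joined to N9 by a single bond. C5 and C7 share the triple bond of the alkyne. Two bonds form: C3-C5 and C8-C7. C3 links to the carbon with the tert-butyl group, and C8 links to the carbon with the methyl group. The product `CC(C)(C)[C:5]1=[C:7](C)[CH2:8][N:9]=[CH:3]1` holds a new five-membered ring of C3, C5, C7, C8 and N9 and has no formal charges; its double bonds lie between C5 and C7 and between C3 and N9. Counted from the complex of the two partners: electronic energies, gas phase, geometries from B3LYP-D3(BJ)/def2-SVP throughout. From B3LYP/def2-SVP to B3LYP-D3(BJ)/def2-SVP this step's barrier goes from 17.1 kcal/mol to 14.3 kcal/mol: by -2.8 kcal/mol. Over 42 steps of the class, computed alike, that change has a median of -1.7 kcal/mol; its middle eight tenths run from -2.8 kcal/mol to -0.5 kcal/mol: this step lies at the lower edge of that span. For a next step computed alike expect the barrier at B3LYP-D3(BJ)/def2-SVP within 1.2 kcal/mol of its barrier at B3LYP/def2-SVP plus the class's median: in the class itself that held for eight of ten or more of the steps. With nothing added this step's barriers at B3LYP/def2-SVP and at B3LYP-D3(BJ)/def2-SVP lie 2.8 kcal/mol apart; the sum with the median, 15.4 kcal/mol, is 1.1 kcal/mol off, within the allowance. The 42 steps counted include this step.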